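`n1c(Cc2c(cccc2Cl)Cl)s[cH:3][c:1]1[NH:5][C:6](=[O:2])[CH2:4]NNC`

Start with what stays the same on both sides of the step: every bond, the thiazole ring, the dichlorobenzyl group on that ring, and the hydrazine chain on C4. Here is the molecule: `n1c(Cc2c(cccc2Cl)Cl)s[cH:3][c:1]1[NH:5][C:6](=[O:2])[CH2:4]NNC`. Look at C6-N5, the axis: C6 carries O2 and C4, and N5 carries C1 and H5. What is the motion, then? The motion is a rotation around the bond from carbon to nitrogen of an N-aryl amide. You will first hear a forecast made from the drawing alone, and then you can test it against the calculation. The source of both geometries and energies is OrbMol v2, which is a neural network potential.

The forecaster, given only the drawing and the motion, took the start for an ordinary secondary amide, with the ring carbon C1 on the oxygen side and H5 on the side of C4. That form seemed well placed to the forecaster: the ring stayed in plane with the amide, the ring hydrogen on C3 touched O2 weakly, and H5 had weak contacts with the ring nitrogen and with the hydrazine nitrogen attached to C4. The end form, the forecaster reasoned, pushed the ring toward the methylene and brought H5 next to O2, which cost strain, set the dipoles badly and gave up the ring contact with O2. A flexible hydrazine hydrogen reaching back to the ring nitrogen recovered some of that loss, and the forecaster therefore placed the end somewhat above the start. The barrier, in this thinking, came from breaking the overlap between the nitrogen lone pair and the carbonyl. The electron-poor ring already competed for that lone pair, which made the amide link weaker than in an alkyl amide and let the ring take up part of the lone pair at the saddle point. There, the forecaster judged, C6-N5 lost its partial double bond and became almost a single bond, with N5 pyramidal.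

Now turn to the calculation. C1 and H5 trade places: C1 is on the side of O2 at the outset, H5 at the finish. How do they get there? The torsion angle O2-C6-N5-H5 moves from about 180° through 69° at the top to about 5°. The dihedral angle O2-C6-N5-C1 moves from about 0° at the outset to -58° at the top and to about 180° at the finish. At the top both groups on N5 lean toward O2, one on each face of the carbonyl plane. What does the axis do? C6-N5 goes from 1.36 Å through 1.45 Å at the top to 1.37 Å. The total of the bond angles around N5 reads about 335° at the top, against 360° at the outset and 360° at the finish. C6-C4 goes from 1.53 Å at the outset to 1.51 Å at the top and to 1.52 Å at the finish. The group joined through N5-C1 turns as well: the twist about N5-C1 (zero when flat) goes from about 0° at the outset to about 40° at the top and to about 30° at the finish. Just one of the two ways over the top was computed. Now, what stands behind the energies? The potential was built to copy ωB97M-V in def2-TZVPD. Keep one convention in mind as you read on. Values are gas-phase electronic energy, measured from the starting form, unless said otherwise. The step takes a climb of 18.2 kcal/mol in electronic energy to the saddle point. The path was traced from one initial conformer. You also get a free energy barrier of 17.8 kcal/mol at 298 K (Grimme's treatment of low modes). The end form then faces a barrier of 13.8 kcal/mol in electronic energy for the way back. The step ends 4.4 kcal/mol above its start in electronic energy. In free energy at 298 K, the end minus the start is 3.9 kcal/mol.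

How did the forecast fare? The guess for the barrier in electronic energy, 16.0 kcal/mol, turned out 2.2 kcal/mol too low. On the end minus the start in electronic energy the forecaster named 4.0 kcal/mol, which is 0.4 kcal/mol too low. On the axis at the saddle point the forecaster offered 1.44 Å, which is 0.01 Å too short.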